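Bonds to make and break in `[H]/[N:3]=[CH:2]\C.C[C:1](=[C:9]=N)[CH2:6]C>>[H]/N=[C:9](/[C:1](C)=[CH:6]\C)[CH:2](C)[NH2:3]`: C2-C9 and N3-H6 form, and C6-H6 breaks. What is called its class here: steps of two public data sets, computed anew, whose bonds form, break and change in order between the same elements and in the same pattern as this one's.

The left-hand molecule is the imine of acetaldehyde, neutral as drawn. C2 is its imine carbon and bears a methyl group and one hydrogen; N3 is double-bonded to C2 and bears one hydrogen. The right-hand molecule is a ketenimine, neutral too. C9 is the central carbon of its cumulated unit, double-bonded to C1 on one side and to a terminal nitrogen on the other, and it bears no substituent of its own. That nitrogen bears one hydrogen. C1 bears a methyl group and an ethyl group, whose methylene carbon is C6; H6 is one of the two hydrogens on C6.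

Now the changes. H6 is handed from C6 to N3: C6-H6 breaks and N3-H6 forms. C2, the partner of N3 in the imine, takes up C9: C2-C9 forms and C2-N3 drops to a single bond. In the ketenimine, C9-C1 drops to a single bond and C1-C6 rises to a double bond. The bond from C9 to the terminal nitrogen is double on both sides of the arrow. At the saddle point the reacting atoms form a ring of six atoms: C2, N3, H6, C6, C1 and C9.

The product is one open-chain molecule, its two halves joined by C2-C9. C2 now bears an amino group, holding N3 and H6, beside its methyl group and hydrogen. C9 is an imine carbon between C2 and C1. C1 and C6 are the two carbons of an alkene, with a methyl group on each and one hydrogen on C6.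

The geometries come from B3LYP-D3(BJ)/def2-SVP; the barriers, electronic energies in the gas phase, count from the separated molecules. The barrier of this step: 32.8 kcal/mol at B3LYP/def2-SVP; 24.9 kcal/mol at B3LYP-D3(BJ)/def2-SVP; the move, -7.9 kcal/mol. Its class, 52 steps computed alike, has a median of -6.9 kcal/mol for that change, with eight of ten from -8.7 kcal/mol to -5.7 kcal/mol: this step lies inside that span. In eight of ten or more of these steps the class's median, added to the barrier at B3LYP/def2-SVP, gave the barrier at B3LYP-D3(BJ)/def2-SVP to within 1.8 kcal/mol: on a next step of the class computed alike allow for that much. For this step too the sum came within the allowance: 25.9 kcal/mol, 1.0 kcal/mol from its barrier at B3LYP-D3(BJ)/def2-SVP; taken as it is, the barrier at B3LYP/def2-SVP misses that at B3LYP-D3(BJ)/def2-SVP by 7.9 kcal/mol; this step is one of the 52 steps counted.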